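`C/[CH:3]=[CH:11]/[CH2:7][O:5][c:10]1[cH:4][cH:13][c:12](C(F)(F)C(F)(F)F)[cH:8][cH:2]1`

Let us start with the bonds that have to change. C4-C3 forms and O5-C7 breaks: the chain with the methyl group on C3 lets go of its oxygen at C7 and takes hold of the ring at C4. The bonds between those two ends have to adjust as well. C10-O5 rises to a double bond. Along the chain, C7-C11 rises to a double bond and C11-C3 drops to a single bond. Inside the ring, C4-C10 drops to a single bond and C4-C13 drops to a single bond, while C13-C12 rises to a double bond and C8-C2 rises to a double bond. The atoms C10, C4, C13, C12, C8 and C2 stay a six-membered ring from `C/[CH:3]=[CH:11]/[CH2:7][O:5][c:10]1[cH:4][cH:13][c:12](C(F)(F)C(F)(F)F)[cH:8][cH:2]1` to `[CH2:7]=[CH:11][C@H:3](C)[C@H:4]1[CH:13]=[C:12](C(F)(F)C(F)(F)F)[CH:8]=[CH:2][C:10]1=[O:5]`, and the pentafluoroethyl group stands on C12 on both sides.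

As drawn, from left to right, this step is a Claisen-type [3,3]-sigmatropic rearrangement of an allyl vinyl or allyl aryl ether, sulfide or amine.

The calculation locates the saddle point and the minima on both sides at B3LYP-D3(BJ)/def2-SVP. At that saddle point the six atoms C4, C10, O5, C7, C11 and C3 form a ring with a chair shape. Every other level on our board is a single point on those geometries. What does each of those levels do to the barrier? And how high does the barrier stand at each of them?

What follows is electronic energy at B3LYP-D3(BJ)/def2-SVP in the gas phase wherever nothing else is named, with each barrier counted from the reactant at its lowest located minimum.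

We take the levels in turn, and the one that keeps the name of the same functional goes on the board at the top. Set against B3LYP-D3(BJ)/def2-SVP, B3LYP/6-31G(d)//B3LYP-D3(BJ)/def2-SVP raises the barrier, counted from the reactant at its lowest located minimum, by 3.3 kcal/mol, both in electronic energy in the gas phase (this shift includes the effect of dropping the dispersion correction). Beneath it we write the level with the same basis set and a different functional name. Set against B3LYP-D3(BJ)/def2-SVP, M06-2X/6-31G(d)//B3LYP-D3(BJ)/def2-SVP raises the barrier, counted from the reactant at its lowest located minimum, by 8.2 kcal/mol, both in electronic energy in the gas phase. That leaves one level on the board. Set against B3LYP-D3(BJ)/def2-SVP, PBE0-D3(BJ)/def2-TZVP//B3LYP-D3(BJ)/def2-SVP raises the barrier, counted from the reactant at its lowest located minimum, by 2.7 kcal/mol, both in electronic energy in the gas phase.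

With the shifts written up, we turn to the heights themselves, in the same order. For this saddle point, the barrier in electronic energy above the reactant at its lowest located minimum in the gas phase, always with the saddle point and the minima on both sides as optimised at B3LYP-D3(BJ)/def2-SVP, comes to 33.8 kcal/mol at B3LYP-D3(BJ)/def2-SVP, 37.1 kcal/mol at B3LYP/6-31G(d), 42.0 kcal/mol at M06-2X/6-31G(d) and 36.4 kcal/mol at PBE0-D3(BJ)/def2-TZVP.

Now the product, in which C4-C3 is a new bond and O5-C7 is lost. The calculation arrives at a reaction energy of 14.6 kcal/mol in electronic energy between the separate, relaxed molecules of the two sides at B3LYP-D3(BJ)/def2-SVP in the gas phase. Beneath it we write a reaction energy of 17.8 kcal/mol in electronic energy between the separate, relaxed molecules of the two sides at B3LYP/6-31G(d)//B3LYP-D3(BJ)/def2-SVP in the gas phase. The two remaining entries on the board are a reaction energy of 15.8 kcal/mol in electronic energy between the separate, relaxed molecules of the two sides at M06-2X/6-31G(d)//B3LYP-D3(BJ)/def2-SVP in the gas phase and a reaction energy of 15.2 kcal/mol in electronic energy between the separate, relaxed molecules of the two sides at PBE0-D3(BJ)/def2-TZVP//B3LYP-D3(BJ)/def2-SVP in the gas phase.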